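Question: how high is the barrier of this step, and how does the quoted number depend on the kind of energy? The reaction as drawn is `O=C[C:6]([CH:3]=[CH2:1])=[CH2:5].N#Cc1cccc([CH:4]=[O:7])c1>>N#Cc1cccc([C@@H:4]2[CH2:1][CH:3]=[C:6](C=O)[CH2:5][O:7]2)c1`. A formyl group sits on C6, the internal diene carbon bonded to C3 and C5, while C1 and C5 are methylene ends. C4 is the aldehyde carbon, attached to a benzene ring that carries a cyano group in the meta position. C1-C4 forms and C5-O7 forms, and a six-membered ring closes. C3-C6 rises to a double bond. C1-C3 drops to a single bond, C6-C5 drops to a single bond, and C4-O7 drops to a single bond. The transition state is endo.

As drawn, from left to right, this step is a hetero-Diels-Alder reaction of a diene with a heterodienophile.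

The forecaster reasoned that the formyl group on C6 would drain electron density from the diene. It thought the cyano-substituted ring would make the aldehyde a poor donor as well. The forecaster concluded that neither pairing of the partners would be strong. It also reasoned that a carbonyl group should be a reluctant partner without an acid, because its carbon-oxygen double bond should be strong. For the overall energy, the forecaster reasoned that two pi bonds would be traded for two new single bonds. The diene was expected to pay for adopting its cisoid shape. The conjugation kept in the ring was expected to help. A downhill reaction was expected, releasing less than an all-carbon ring closure would.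

Energies are given in electronic energy at ωB97M-V/def2-TZVP//B3LYP-D3(BJ)/def2-SVP in the gas phase and a barrier is counted from the separated molecules, unless something else is named. The saddle point stands at a 20.7 kcal/mol barrier above the separated molecules, in electronic energy at ωB97M-V/def2-TZVP//B3LYP-D3(BJ)/def2-SVP in the gas phase. The blind forecast of 29.0 kcal/mol for the barrier in electronic energy above the separated molecules at ωB97M-V/def2-TZVP//B3LYP-D3(BJ)/def2-SVP in the gas phase lies 8.3 kcal/mol over the calculated value.

The kinds of energy now follow one another. Zero-point energy brings a 22.4 kcal/mol barrier above the separated molecules, in electronic energy with zero-point energy at ωB97M-V/def2-TZVP//B3LYP-D3(BJ)/def2-SVP in the gas phase. Enthalpy comes next, with a 21.6 kcal/mol barrier above the separated molecules, in enthalpy at ωB97M-V/def2-TZVP//B3LYP-D3(BJ)/def2-SVP in the gas phase. Free energy then brings a 35.8 kcal/mol barrier above the separated molecules, in free energy (harmonic, 1 atm) at ωB97M-V/def2-TZVP//B3LYP-D3(BJ)/def2-SVP in the gas phase. The treatment of low modes is the next choice, and it yields a 36.9 kcal/mol barrier above the separated molecules, in free energy (low modes after Grimme, 1 atm) at ωB97M-V/def2-TZVP//B3LYP-D3(BJ)/def2-SVP in the gas phase.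

The standard state of a free energy is the reference concentration of each species at which that free energy is counted. The harmonic treatment at the molar standard state comes to a 33.9 kcal/mol barrier above the separated molecules, in free energy (harmonic, 1 M) at ωB97M-V/def2-TZVP//B3LYP-D3(BJ)/def2-SVP in the gas phase. The low modes after Grimme at that standard state come to a 35.0 kcal/mol barrier above the separated molecules, in free energy (low modes after Grimme, 1 M) at ωB97M-V/def2-TZVP//B3LYP-D3(BJ)/def2-SVP in the gas phase.

The step ends in the ring product. The geometry level gives a reaction energy of -14.6 kcal/mol between the minima at the two ends of the path, in electronic energy at B3LYP-D3(BJ)/def2-SVP in the gas phase. The single-point level gives a reaction energy of -17.4 kcal/mol between the minima at the two ends of the path, in electronic energy at ωB97M-V/def2-TZVP//B3LYP-D3(BJ)/def2-SVP in the gas phase. The separated molecules give a reaction energy of -29.1 kcal/mol between the separate, relaxed molecules of the two sides, in electronic energy at ωB97M-V/def2-TZVP//B3LYP-D3(BJ)/def2-SVP in the gas phase. The blind forecast of -19.0 kcal/mol for the reaction energy in electronic energy between the separate, relaxed molecules of the two sides at ωB97M-V/def2-TZVP//B3LYP-D3(BJ)/def2-SVP in the gas phase lies 10.1 kcal/mol over the calculated value.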